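Notes to self. Reactant end of the path, no bond has started to change yet, and the step as drawn is `O=[N+]([O-])c1ccc(/[CH:1]=[CH:3]/[CH:8]=[CH:9]\[CH:5]=[CH2:6])cc1>>O=[N+]([O-])c1ccc([C@@H:1]2[CH2:6][CH:5]=[CH:9][CH:8]=[CH:3]2)cc1`. The step drawn here, read from left to right, is a 6 pi electrocyclic ring closure.

Go through the left side atom by atom. The reactant is a hexatriene: an open chain of six carbons, running C1, C3, C8, C9, C5, C6. Three double bonds are drawn in it, C3-C1, C9-C8 and C6-C5, and they alternate with two single bonds, C8-C3 and C5-C9. As drawn, C3-C1 is trans and C9-C8 is cis.

Now the two chain ends, the atoms that have to meet. C1 carries one hydrogen and a para-nitrophenyl group, bonded through the benzene ring carbon opposite the one that bears the nitro group. C6 is a bare methylene end with two hydrogens and no substituent. So the two termini differ: one is aryl-substituted, the other plain. C3, C8, C9 and C5 each carry one hydrogen and nothing else. The only formal charges in either structure are in the nitro group, plus on nitrogen and minus on one oxygen, and that group is the same on both sides of the arrow.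

Now the right side. The product is a cyclohexadiene with a six-membered ring, running C1, C6, C5, C9, C8, C3 and back to C1, and the aryl group is still on C1.

Bond by bond: C6-C1 forms, and it is the one new bond of the step. C5-C9 rises to a double bond. C8-C3 rises to a double bond. C6-C5 drops to a single bond. C9-C8 drops to a single bond. C3-C1 drops to a single bond. No bond breaks, and no hydrogen changes its carbon. C1 and C6 end up with four single bonds each, and C1 is now a stereocentre, drawn as one configuration, bearing hydrogen, the aryl group, C3 and C6. The benzene ring stays as drawn throughout.

How far a bond has come means the share that it has made of its change in Wiberg bond order between the path's two ends; energies are electronic, at B3LYP-D3(BJ)/def2-SVP, in the gas phase, counted from the minimum at the reactant end of the path. 18.8 kcal/mol up to the saddle point, -19.1 kcal/mol from end to end of the path. The saddle point in numbers: C6-C1 2.28 Å (bond order 0.39). At the saddle point the forming bond has come 39% of its way; its class, 174 steps computed alike, has a median of 40%, with eight of ten from 37% to 41%: this step lies inside that span. Halved at the median of their reaction energies, -22.7 kcal/mol, these steps show a median of 41% at the saddle points of the more downhill half and of 39% in the other half: 2 points apart, the more downhill half the further along, but step by step the tie is weak (a correlation of -0.45 between reaction energy and progress; short of -0.50): in this class the two halves do not part clearly; this step is of the less downhill half. Three classes, computed alike and ordered by their median reaction energies, each with that median and, behind it, the median of how far the bonds have come at its saddle points: 78 steps of the kind a Diels-Alder reaction with an alkyne as the dienophile: -54.9 kcal/mol, 29%; this step's own class, 174 steps: -22.7 kcal/mol, 40%; 509 steps of the kind a Cope rearrangement: -2.0 kcal/mol, 49%. Eight of ten or more of the steps of this step's class keep within 3 points of its median; allow for as much on a next step of the class.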